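Start with the groups at the reacting atoms, as drawn in `C1CC([C:4]#[N+:6][S-:8])C1.CC(C)(C)[C:3]#[CH:7]>>CC(C)(C)[c:3]1[c:4](C2CCC2)[n:6][s:8][cH:7]1`: C4 of `[S-:8][N+:6]#[C:4]C1CCC1` bears a cyclobutyl ring, C3 of `[CH:7]#[C:3]C(C)(C)C` bears a tert-butyl group, and C7, the other alkyne carbon, bears one hydrogen. As drawn, from left to right, this step is a 1,3-dipolar cycloaddition of a nitrile sulfide to an alkyne. In the nitrile sulfide, C4 is triple-bonded to N6, and S8 is bonded to N6 at the end of the chain. N6 carries a formal plus charge and S8 a formal minus charge. The alkyne is a terminal one, with C3 and C7 joined by the triple bond. On the product side stands `CC(C)(C)[c:3]1[c:4](C2CCC2)[n:6][s:8][cH:7]1`, a five-membered ring, an isothiazole, with no formal charges. Its ring runs C3, C4, N6, S8, C7 and back to C3. Two bonds are new: C4-C3 forms between the nitrile sulfide carbon and the alkyne carbon bearing the tert-butyl group, and S8-C7 forms between the sulfur and the alkyne carbon bearing the hydrogen. No atom departs, and no bond breaks as drawn. C4-N6 is a triple bond on the left and a ring bond on the right, and the same goes for C3-C7. The tert-butyl group and the cyclobutyl ring stand on neighbouring ring atoms. Both levels are run on one set of geometries, from B3LYP-D3(BJ)/def2-SVP; a reaction energy is the difference between the separate, relaxed molecules of the two sides; all energies are electronic energies in the gas phase. This step's reaction energy reads -77.1 kcal/mol at B3LYP-D3(BJ)/def2-SVP and -73.2 kcal/mol at B3LYP-D3(BJ)/def2-TZVP, a shift of +3.9 kcal/mol. Over 396 counted steps of this class, the shift has a median of +3.0 kcal/mol, eight of ten from +1.8 kcal/mol to +4.3 kcal/mol; this step, one of those counted, lies inside that span. With a further step of this class in hand, add 3.0 kcal/mol to the value at B3LYP-D3(BJ)/def2-SVP, and the result estimates its reaction energy at B3LYP-D3(BJ)/def2-TZVP, with a margin of 1.3 kcal/mol (how far the span above reaches from its median); such a margin covers the move from one level to the other and says nothing of the error left at the second. Worked on this step, -77.1 kcal/mol plus 3.0 kcal/mol makes -74.1 kcal/mol; the calculation at B3LYP-D3(BJ)/def2-TZVP has -73.2 kcal/mol, a gap of 0.9 kcal/mol, inside the margin.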